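The forecaster thought first of a hydroxyl group wandering along a carbon chain with no helper at hand. The structures are `C#CC(O)C#C` and `C#CC=C=CO`, and the labelled reaction is `C#C[CH:1]([C:4]#[CH:3])[OH:6]>>C#C[CH:1]=[C:4]=[CH:3][OH:6]`. As drawn, the bond O6-C1 breaks and the bond O6-C3 forms. The triple bond C4-C3 drops to a double bond, and the single bond C1-C4 rises to a double bond. The second ethynyl group on C1 stands unchanged on both sides of the arrow.

What would the oxygen have to do on the way? The forecaster pictured it bridging C1 and C3 across C4, in a small ring of the reacting atoms. It reasoned that C1, C4 and C3 would lie almost on one straight line at the start, so the alkyne would have to bend severely. It thought that the old carbon-oxygen bond would have to be largely given up before any bonding to C3 could develop. The forecaster judged such a ring to be awkward in geometry and poorly matched in its electrons, and it expected a barrier beyond ordinary pericyclic values.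

How long should the two partial bonds be? The forecaster expected an open and almost symmetric bridge. It guessed that the forming bond would be slightly the longer of the two, since it thought the alkyne carbon would be less ready to take the oxygen than the saturated carbon to let it go.

Where on the path should the saddle point lie? The forecaster reasoned that two partial bonds of almost equal length would keep the transition state central.

Now to the optimised structures, beginning with the shape of the path. In the calculation, the path runs in one stage, and at the saddle point the reacting atoms O6, C1, C4 and C3 form a ring of four atoms.

The breaking bond comes next. It starts from an O6-C1 distance of 1.42 Å at the reactant end of the path, and the saddle point shows an O6-C1 distance of 1.73 Å at the transition state. On this bond, the forecast of 1.90 Å for O6-C1 came out 0.17 Å too long.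

Then the forming bond. The saddle point has an O6-C3 distance of 1.73 Å, and the path ends with an O6-C3 distance of 1.36 Å at the product end of the path. The blind forecast of 2.00 Å for O6-C3 at the transition state came out 0.27 Å too long.

How far have the bonds changed at that point? One convention is needed here: bond orders are Wiberg bond orders in the IAO basis and charges are IAO charges, at B3LYP-D3(BJ)/def2-SVP. The oxygen is tied to its two carbons with a bond order of 0.57 for O6-C3 at the transition state and a bond order of 0.60 for O6-C1. Along the carbon chain the computed values are a bond order of 2.11 for C4-C3 and a bond order of 1.14 for C1-C4. Counted as progress, O6-C3 stands at 53% of its change in bond order, and O6-C1 stands at 38% of its change in bond order. The guess that the old carbon-oxygen bond would be largely given up before any bonding to C3 developed does not hold. For the pair, the two forming and breaking bonds have made 45% of their change in bond order on average. As to the place of the saddle point on the path, the blind forecast that the transition state would be central holds: the saddle point is central.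

Does charge move with the oxygen? O6 carries a charge of -0.51 e on O6 at the reactant end of the path and a charge of -0.47 e on O6 at the transition state. For the carbon that receives the oxygen the calculation finds a charge of -0.20 e on C3 at the reactant end of the path and a charge of -0.05 e on C3 at the transition state. The carbon that gives it up has a charge of 0.08 e on C1 at the reactant end of the path and a charge of 0.10 e on C1 at the transition state.

The energies remain. Their convention is stated once: energies are given in electronic energy at M06-2X/def2-TZVP//B3LYP-D3(BJ)/def2-SVP in the gas phase, unless something else is named, and a barrier is counted from the minimum at the reactant end of the path. Across the whole step the two minima are linked by a -6.7 kcal/mol reaction energy in electronic energy between the minima at the two ends of the path at M06-2X/def2-TZVP//B3LYP-D3(BJ)/def2-SVP in the gas phase.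

How high is the climb to the four-membered ring? The computed path has a 70.6 kcal/mol barrier in electronic energy above the minimum at the reactant end of the path at M06-2X/def2-TZVP//B3LYP-D3(BJ)/def2-SVP in the gas phase. Against that number, the blind forecast of 60.0 kcal/mol for the barrier in electronic energy above the minimum at the reactant end of the path at M06-2X/def2-TZVP//B3LYP-D3(BJ)/def2-SVP in the gas phase came out 10.6 kcal/mol too low.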